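Exam question: which bonds change in the reaction `CO[C:7]1=[C:2](OC)[C@@H:1](C(F)F)[C:8]1=O>>CO[C:7](/[C:2](OC)=[CH:1]\C(F)F)=[C:8]=O`, and how high is its barrier?

The reactant is a cyclobutenone, a four-membered carbon ring made of C1, C2, C7 and C8. C8 is the carbonyl carbon. C7 and C2 share the ring's double bond, and each of them carries a methoxy group. C7 is also bonded to C8. C1 is the one saturated ring carbon and a stereocentre: it carries a hydrogen and the difluoromethyl group, and it is bonded to both C2 and C8.

The product has no ring. It is a vinylketene, an open chain in which C8 has two double bonds, one to its oxygen and one to C7. C7 still carries its methoxy group, and so does C2. At the far end of the chain, C1 still carries its hydrogen and the difluoromethyl group, and it has lost its stereocentre.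

Setting the two drawings side by side gives the answer to the first half of the question. C8-C1 breaks, which opens the ring. C8-C7 rises to a double bond, C2-C1 rises to a double bond, and C7-C2 drops to a single bond. No new bond forms between atoms that were apart: each of the other three changes joins two atoms already bonded in the reactant. Two curved arrows draw the whole change: the pair of C8-C1 goes to C2-C1, and the pi pair of C7-C2 goes to C8-C7. The methoxy groups, the hydrogen and both fluorines stay on the atoms that carried them.

No structure was relaxed in a solvent: each number there rests on single points at the gas-phase geometries and is set against the gas phase; energies are electronic, at B3LYP-D3(BJ)/def2-SVP, the barrier counted from the minimum at the reactant end of the path; 0.5 kcal/mol or less counts as about the same. For this ring opening the calculation finds a barrier of 29.4 kcal/mol in the gas phase. The conductor-like model raises the barrier by 0.8 kcal/mol in acetonitrile and raises it by 0.5 kcal/mol in toluene: the second counts as about the same as in the gas phase. SMD raises the barrier by 0.9 kcal/mol in acetonitrile and raises it by 0.7 kcal/mol in toluene. Which of the two continuum models is used, the conductor-like one or SMD, moves the barrier by no more than 0.5 kcal/mol for either solvent. The charges are IAO charges. The labelled atoms are the four ring carbons of the reactant as drawn, C1, C2, C7 and C8, and the bonds that change at them are C8-C1, C8-C7, C2-C1 and C7-C2. The labelled atoms bear 0.14 e more charge, whatever its sign, at the transition state than at the reactant end of the path. Take 100 steps computed alike whose labelled atoms bear over 0.10 e more charge, signs aside, at the transition state: acetonitrile in the conductor-like model lowers the barrier in 64 of them, leaves it about the same in 20 and raises it in 16; this step is among the 16 with the higher barrier; in SMD acetonitrile raises this step's barrier.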